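`CC(C)(C)O[C:6](=[O:4])[N:8]1[CH2:9][CH2:1][CH:3]([CH2:2][CH2:5]1)[CH2:7][C@@H]1C(C(=O)Nc2cc(ccc2Cl)Cl)=C(C)NC2CCCC(=O)C1=2`

N8 carries the carbonyl carbon C6, which holds O4 and a tert-butoxy group, and together these make a carbamate on the ring nitrogen. Across the ring, C3 carries the methylene C7, and C7 leads on to the saturated carbon of a dihydropyridine ring; that ring is fused to a cyclohexanone and bears a methyl group and an amide with a dichlorophenyl group. The full structure is `CC(C)(C)O[C:6](=[O:4])[N:8]1[CH2:9][CH2:1][CH:3]([CH2:2][CH2:5]1)[CH2:7][C@@H]1C(C(=O)Nc2cc(ccc2Cl)Cl)=C(C)NC2CCCC(=O)C1=2`. The step is a piperidine ring leaving its chair. The moving part is the chain C2-C5-N8-C9-C1-C3, closed into the ring by the bond between C3 and C2. Within it, C5 and C9 flank N8, while C1 and C2 flank C3, and the carbamate and the C7 arm ride on these atoms as they fold. No bond forms or breaks, and the start and the end share the same drawing. Both geometries and energies were obtained with OrbMol v2, a neural network potential. The drawing gives connections alone and leaves the shape open. Does C7 stand axial or equatorial on C3 in the chair? In the chair, C7 on C3 is axial. Is this chair the lower of the pair? Whether this chair is the lower of the two was not computed. The potential stands in for ωB97M-V with def2-TZVPD. Which shape does the ring take after the chair? From the chair the ring moves to a twist-boat. How strongly is the ring puckered along the way? At the transition state the total pucker of the ring comes to 0.62 Å; it is 0.55 Å in the chair and 0.74 Å in the twist-boat. Does N8 stay pyramidal, or does it become planar as the ring folds? The sum of the three bond angles at N8 moves from about 355° through 360° in the transition structure to about 360°. Does the carbamate stay flat about its bond to the ring nitrogen? The departure from flat about N8-C6 measures about 0° at the transition state. The last questions concern the energies: how far above the start does the saddle lie, and where does the end stand against the start? The measure is gas-phase electronic energy, from the starting minimum, where nothing else is named. The path passes through a saddle point 2.6 kcal/mol above the start in electronic energy and carries a free energy barrier of 3.5 kcal/mol at 298 K (low modes treated after Grimme). The barrier belongs to one initial conformer. End minus start comes to 0.0 kcal/mol in electronic energy, and the two count as level. In free energy at 298 K, end minus start is 0.6 kcal/mol. The other chair lies beyond this step and was left out.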